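Notes to self on this step. All the forecaster could see were the structures, the bonds that change, the level, the medium and what was asked; it saw no number of the calculation. Start where it started, with the drawing: `CC[CH:9]=[N+:8]=[N-:3].C/[CH:6]=[CH:2]\C=O>>CC[C@@H:9]1[N:8]=[N:3][C@H:2](C=O)[C@@H:6]1C`.

As drawn, from left to right, this step is a 1,3-dipolar cycloaddition of a diazo compound to an alkene. Partner A is `CC[CH:9]=[N+:8]=[N-:3]`, which bears N3, N8 and C9, and partner B is `C/[CH:6]=[CH:2]\C=O`, which bears C2 and C6.

Reading the drawing: C9 carries the ethyl group and is joined to N8, and N3 is the far end of that chain. C2 carries the aldehyde group, C6 carries a methyl group, and the two are joined by a double bond. C9-C6 and N3-C2 form, C9-N8 drops to a single bond, and C6-C2 drops to a single bond. The product ring has five atoms, C9, N8, N3, C2 and C6, with a double bond between N8 and N3.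

The forecaster reasoned that C9 carried much of the negative charge of the dipole and would be its nucleophilic end. It expected the aldehyde group to polarise partner B and to make C6 the electrophilic position. The forecaster concluded that pairing C9 with C6 would suit the electronic demand. C9-C6 should therefore be the closer contact at the transition state, and N3-C2 should stay considerably longer. The forecaster reasoned that N3-C2 would trail because C2 would be comparatively electron rich and N3 would be the less nucleophilic end. It argued that this pairing would keep the transition state early on the path, with partly formed bonds. It judged that the two partners should react readily, and it inferred a figure for the electronic barrier from that.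

Now for what the calculation found at the saddle point. The optimised structure has a single imaginary frequency of 372i cm-1. In that mode C9-C6 makes up 73% of the stretching of the two forming bonds in the imaginary mode, and N3-C2 makes up 27% of the stretching of the two forming bonds in the imaginary mode. The carbon-carbon contact comes in at C9-C6 at 2.16 Å at the transition state. The forecast of 2.22 Å for C9-C6 turned out 0.06 Å too long, which counts as a hit. The nitrogen-carbon contact stands at N3-C2 at 2.49 Å. The forecast of 2.75 Å for N3-C2 turned out 0.26 Å too long. The finished ring holds these bonds at C9-C6 at 1.55 Å at the product end of the path and N3-C2 at 1.52 Å.

Next, how far the bonds have come: the charges are IAO charges and the bond orders are of Wiberg's kind, in the IAO basis, at B3LYP-D3(BJ)/def2-SVP. The saddle point carries a C9-C6 bond order of 0.40 at the transition state and an N3-C2 bond order of 0.19. C9-C6 is further along than N3-C2 at the transition state. For the bonds already present in the reactants, the same structure has a C9-N8 bond order of 1.24 at the transition state, a C6-C2 bond order of 1.46 and an N8-N3 bond order of 2.35. In terms of progress, C9-C6 has covered 41% of the way to its product bond order, and N3-C2 has covered 20% of the way to its product bond order. The two forming bonds have made 31% of their change in bond order on average. The blind forecast that the transition state would be early holds: the saddle point is early.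

On charge, partner A has given up 0.21 e of charge at the transition state, and partner B has taken up 0.21 e of charge at the transition state. On the orbital side, the calculation places the HOMO of partner A at -5.7 eV at B3LYP-D3(BJ)/def2-SVP and the LUMO of partner B at -1.9 eV at B3LYP-D3(BJ)/def2-SVP. The gap from the HOMO of partner A to the LUMO of partner B at B3LYP-D3(BJ)/def2-SVP, 3.8 eV, is smaller than the gap from the HOMO of partner B to the LUMO of partner A at B3LYP-D3(BJ)/def2-SVP, 5.7 eV.

Now the energies: unless something else is named, barriers are counted from the separated molecules and given in electronic energy, in the gas phase, at ωB97M-V/def2-TZVP//B3LYP-D3(BJ)/def2-SVP. The price of shape comes first: the electronic distortion energy of partner B at B3LYP-D3(BJ)/def2-SVP in the gas phase, 11.1 kcal/mol, is smaller than that of partner A, 13.9 kcal/mol. Next comes an electronic interaction energy of -19.9 kcal/mol between the two distorted partners at the transition state at B3LYP-D3(BJ)/def2-SVP in the gas phase. The whole step comes to a -37.7 kcal/mol reaction energy at ωB97M-V/def2-TZVP//B3LYP-D3(BJ)/def2-SVP in the gas phase, in electronic energy, between the separate, relaxed molecules of the two sides. The climb to the saddle point comes out as a 5.2 kcal/mol barrier at B3LYP-D3(BJ)/def2-SVP in the gas phase, in electronic energy, above the separated molecules. The other figure for the climb is an 8.8 kcal/mol barrier at ωB97M-V/def2-TZVP//B3LYP-D3(BJ)/def2-SVP in the gas phase, in electronic energy, above the separated molecules. The blind forecast of 9.0 kcal/mol for the barrier in electronic energy above the separated molecules at ωB97M-V/def2-TZVP//B3LYP-D3(BJ)/def2-SVP in the gas phase turned out 0.2 kcal/mol too high, which counts as a hit.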